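`CC(=O)[N-:6]/[N+:8](C)=[N:5]/C(F)(F)F.N#CC[C:3]#[CH:1]>>CC(=O)[N:6]1[N:8](C)[N:5](C(F)(F)F)[CH:1]=[C:3]1CC#N`

`CC(=O)[N-:6]/[N+:8](C)=[N:5]/C(F)(F)F.C[C:3]#[CH:1]>>CC(=O)[N:6]1[N:8](C)[N:5](C(F)(F)F)[CH:1]=[C:3]1C`

One class holds both reactions shown: taken from left to right as drawn, either one is a 1,3-dipolar cycloaddition of an azimine to an alkyne.

The single change between the two structures is the group on C3: a cyanomethyl group in the cyanomethyl member, a methyl group in the methyl member. On the left-hand side of each reaction stand two molecules, the azimine and a terminal alkyne. The azimine is one and the same in both members: a chain of three nitrogen atoms, N6, N8 and N5, with an acetyl group on N6, a methyl group on N8 and a trifluoromethyl group on N5. N6 carries a formal negative charge, N8 a formal positive charge, and N5 is doubly bonded to N8. The alkyne has its triple bond between C1, which bears a hydrogen, and C3. On the right-hand side of each reaction stands one molecule, with a five-membered ring of N6, N8, N5, C1 and C3. N5-C1 and N6-C3 are the new bonds of this ring. No pair of atoms bonded on the left-hand side is unbonded on the right-hand side, but N5-N8 drops to a single bond, C1-C3 drops to a double bond, and the formal charges on N6 and N8 are gone. The varied group sits directly on C3, an atom whose bonds change, on both sides: on an alkyne carbon on the left, on a ring carbon on the right. In the cyanomethyl member the atom attached to C3 is a methylene carbon bearing the cyano group, and the cyano group stands one atom removed from C3.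

Both reaction energies are defined alike: the difference between the separate, relaxed molecules of the two sides, with the left-hand side subtracted; reactants and products keep the structures optimised at B3LYP-D3(BJ)/def2-SVP, where their harmonic frequencies are computed as well; reaction energies are ranked with their signs, the more negative being the lower, and not ranked at 1.0 kcal/mol or less apart; what is compared throughout is the reaction energy at B3LYP-D3(BJ)/def2-SVP in the gas phase; free energy is meant at 298.15 K, with each molecule as an ideal gas at 1 atm; two molecules end as one in both reactions: translation and rotation are given up for vibration, a loss of entropy that the free energy counts and the electronic energy does not.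

In electronic energy, -71.3 kcal/mol is computed as the reaction energy of the cyanomethyl member, -67.6 kcal/mol as that of the methyl member: the cyanomethyl member is lower in reaction energy by 3.7 kcal/mol.

In free energy the reaction energy of the cyanomethyl member is -52.9 kcal/mol and that of the methyl member -50.0 kcal/mol, so that the cyanomethyl member lies 2.9 kcal/mol lower.

The difference, the methyl member's reaction energy less the cyanomethyl member's, is itself a reaction energy: that of a formal exchange, the methyl member's reaction run forwards and the cyanomethyl member's run backwards.

On going from electronic energy to free energy the reaction energy of the cyanomethyl member shifts by +18.4 kcal/mol, the one of the methyl member by +17.6 kcal/mol: the difference goes from +3.7 kcal/mol to +2.9 kcal/mol, a change of 0.8 kcal/mol.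

Within the class (570 counted pairs from 377 reactions), by size, reaction energies shift by 17.1 kcal/mol in the median and differences change by 0.7 kcal/mol; eight in ten differences change by no more than 1.3 kcal/mol; of 447 pairs with a lower member in electronic energy, that member is still the lower in free energy in 418, the other one in 1, and the call is too close in 28; this pair is part of that count.

If a further pair from the class is to be judged, the difference in electronic energy serves as the estimate in free energy, to within 1.3 kcal/mol eight times out of ten; of the 447 ranked pairs the ranking survives in 418; single reaction energies are shifted at least twice as much, 17.1 kcal/mol against 0.7 kcal/mol in the median; whether the harmonic treatment is right in itself, these counts do not say.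

In this pair the difference changes by 0.8 kcal/mol, within the rule's 1.3 kcal/mol; the ranking is the same both times: the cyanomethyl member lies lower in electronic energy and in free energy.

How often such an estimate holds was counted on some computed cases of the class; for further cases it may hold less often.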